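Look first at what sits on the reacting atoms. In `C[c:6]1o[c:2](C)[cH:8][cH:1]1` the ring carbons C2 and C6 flank the ring oxygen, and each carries a methyl group; C8 and C1 carry hydrogen only. In `O=C[CH:4]=[CH2:5]` the carbon C4 bears the aldehyde group and C5 is a plain methylene end. Which bonds must change? C6-C5 forms and C2-C4 forms. The result is `C[C@@]12C=C[C@@](C)(O1)[C@@H](C=O)C2`, with the oxygen as a bridge. The reacting atoms make a ring of six at the saddle point, and the path treated is the exo one with the s-cis aldehyde.

How high would you put the climb from the structures alone? The forecaster reasoned that the furan gives up the special stabilisation of its five-membered ring. It thought that this loss would keep the climb from being an easy one. The forecaster argued that the methyl groups would improve the electronic match with the alkene, but it reasoned that they also stand on the very atoms that must pyramidalise. It thought that the exo, s-cis approach would cost something further. The forecaster expected the two new single bonds to pay back only part of what the ring gives up.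

Now you need a convention: what follows is electronic energy at ωB97M-V/def2-TZVP on geometries from B3LYP-D3(BJ)/def2-SVP in the gas phase wherever nothing else is named, with each barrier counted from the separated molecules. The calculation finds a 17.4 kcal/mol barrier in electronic energy above the separated molecules at ωB97M-V/def2-TZVP//B3LYP-D3(BJ)/def2-SVP in the gas phase. On this height, the blind forecast of 22.5 kcal/mol for the barrier in electronic energy above the separated molecules at ωB97M-V/def2-TZVP//B3LYP-D3(BJ)/def2-SVP in the gas phase was 5.1 kcal/mol too high. For the balance between the two sides, the blind forecast of -12.5 kcal/mol for the reaction energy in electronic energy between the separate, relaxed molecules of the two sides at ωB97M-V/def2-TZVP//B3LYP-D3(BJ)/def2-SVP in the gas phase was 1.0 kcal/mol too high, which counts as a hit. The guess that the new bonds would pay back only part of what the ring gives up did not hold, though, as the reaction is downhill in electronic energy at this level.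

Is that one value the barrier? It is one way of quoting the saddle point, so walk through the kinds of energy with me. Start with the vibrations at rest: going from electronic energy to electronic energy with zero-point energy at B3LYP-D3(BJ)/def2-SVP in the gas phase raises the barrier, counted from the separated molecules, by 1.8 kcal/mol. For the thermal step, going from electronic energy to enthalpy at B3LYP-D3(BJ)/def2-SVP in the gas phase moves the barrier, counted from the separated molecules, by 0.8 kcal/mol, which counts as about the same. Then comes the step you will remember: going from electronic energy to free energy (harmonic, 1 atm) at B3LYP-D3(BJ)/def2-SVP in the gas phase raises the barrier, counted from the separated molecules, by 14.9 kcal/mol. What about the softest vibrations? After Grimme, each vibration's entropy is placed between that of a harmonic oscillator and that of a free rotor, closer to the rotor the softer the vibration, while zero-point energy and enthalpy stay harmonic. With that treatment the same saddle point shows a 32.4 kcal/mol barrier in free energy (low modes after Grimme, 1 atm) above the separated molecules at ωB97M-V/def2-TZVP//B3LYP-D3(BJ)/def2-SVP in the gas phase. Change the standard state as well and you read a 30.5 kcal/mol barrier in free energy (low modes after Grimme, 1 M) above the separated molecules at ωB97M-V/def2-TZVP//B3LYP-D3(BJ)/def2-SVP in the gas phase.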